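Start with the groups around the reacting atoms, as you see them drawn here: `Clc1ccccc1[C:7](c1ccccc1Cl)=[O+:1][O-:5].[NH3:8]>>Clc1ccccc1[C:7](c1ccccc1Cl)([O:1][OH:5])[NH2:8]`. The step drawn here, read from left to right, is an addition of an N-H bond across a carbonyl oxide.

What sits on C7 in the left-hand molecule? Two chlorophenyl groups, and in each ring the chlorine stands on the carbon next to the one bonded to C7. The third partner of C7 is O1, joined to it by a double bond. O1 carries a formal positive charge and is bonded to O5, a terminal oxygen with a formal negative charge. And the other molecule on the left? Ammonia: N8 with its three hydrogens, one of them named H8, and no formal charge anywhere.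

Now turn to the right-hand side. What do you find there? A single neutral molecule, and the formal charges on O1 and O5 are gone. Which bonds are new? Two of them: C7-N8 forms, and O5-H8 forms. Which bond is lost? N8-H8 breaks, and H8 passes from N8 to O5. C7-O1 drops to a single bond.

What does each reacting atom carry in the product? C7 has four single bonds, to the two ring carbons, to O1 and to N8. N8 stands on C7 as an amino group with two hydrogens. O1 links C7 to O5, and O5, terminal on the left, now has O1 on one side and H8 on the other, which makes a hydroperoxy group on C7.

The energies are electronic, in the gas phase; a reaction energy is the difference between the separate, relaxed molecules of the two sides; one set of geometries, optimised at B3LYP-D3(BJ)/def2-SVP, serves both levels. From B3LYP-D3(BJ)/def2-SVP to B3LYP-D3(BJ)/def2-TZVP this step's reaction energy goes from -39.9 kcal/mol to -31.3 kcal/mol: a shift of +8.6 kcal/mol. Among the 41 steps counted for this class, shifts run from +7.1 kcal/mol to +9.2 kcal/mol in eight cases of ten, with a median of +8.1 kcal/mol; this step is not among those counted; it lies inside that span. Given a further step of the class, the class's rule gives that step's reaction energy at B3LYP-D3(BJ)/def2-TZVP as the one at B3LYP-D3(BJ)/def2-SVP plus 8.1 kcal/mol; 1.1 kcal/mol is the margin, as far as that span reaches from the median; the margin is on the shift between the two levels alone, not on how accurate either level is. On this step: -39.9 kcal/mol plus 8.1 kcal/mol gives -31.8 kcal/mol; the calculation at B3LYP-D3(BJ)/def2-TZVP has -31.3 kcal/mol, a gap of 0.5 kcal/mol, inside the margin; if the 8.1 kcal/mol is left out, the gap comes to 8.6 kcal/mol. This step's reaction energy is better taken from ωB97M-V/def2-TZVP, which on the same geometries gives -42.7 kcal/mol.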